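At the transition state, which of the two new bonds is the shorter, the carbon-carbon bond or the carbon-oxygen bond? Let us put the whole reaction on the board and read it slowly, atom by atom: `C(OC)(=O)c1c(oc(n1)-c1csc([C@@H](NC(=O)CC[CH:7]=[CH2:9])C(C)C)n1)C.C1CC([C:2]#[N+:6][O-:4])CCC1>>N([C@H](c1scc(-c2oc(c(C(OC)=O)n2)C)n1)C(C)C)C(CC[C@@H:7]1[CH2:9][C:2](C2CCCCC2)=[N:6][O:4]1)=O`. The reaction is a cycloaddition of a nitrile oxide to a terminal alkene.

We begin with the labels. In the substrate, C7 and C9 are the two alkene carbons: C9 is the methylene end with its two hydrogens, and C7 carries the chain that runs on to the amide. In the cyclohexyl nitrile oxide, C2 bears the cyclohexyl ring, N6 has the formal positive charge, and O4 has the formal negative charge. Setting the two sides next to each other, we mark C9-C2 and C7-O4 as the new bonds. C9-C7 falls to a single bond, and C2-N6 goes from a triple bond to a double bond. The product carries a new five-membered ring. A neural network potential named OrbMol v2 provided the energies and structures. The potential stands in for ωB97M-V with def2-TZVPD. A small network trained on related steps at the potential's target DFT level corrected both geometries and energies.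

So we ask about the saddle point itself. How long are the two new bonds in that picture? The optimised structure has 2.18 Å for C9-C2 and 2.32 Å for C7-O4 in the transition structure.

Next we want the bonding in that same picture. Here bond orders (Wiberg) and charges are those of GFN2-xTB. What do we find for the two new bonds? The computation shows C9-C2 with a bond order of 0.26 at the saddle and C7-O4 with a bond order of 0.18. And for the three bonds that lose order? We read C9-C7 with a bond order of 1.70, C2-N6 with a bond order of 2.12 and N6-O4 with a bond order of 1.35.

Which partner gives electrons, and which receives them? In the computed charges, the substrate has given up electron density at the saddle point, and the cyclohexyl nitrile oxide has taken up electron density at the transition state.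

Now we turn to the energies. For all that comes next, the measure is gas-phase electronic energy, from the complex of the two partners. How large is the barrier? The calculation assigns this step a barrier that comes to 20.5 kcal/mol. And where does the step finish? On the product side we write down an energy of reaction of -41.8 kcal/mol, between the minima at either end. The start is one located arrangement of the partners, in one conformer, which need not be the lowest.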